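Take the step as drawn: `n1n(C(C)(C)C)c2c(c1Oc1nccc([c:6]1)OC[CH:5]=[CH2:9])c(ncn2)N>>c1(ncnc2c1c(Oc1nccc3OC[CH:5][CH2:9][c:6]31)nn2C(C)(C)C)N`. C6 is a ring carbon of the pyridine and carries the radical. One of its ring neighbours bears the aryloxy group, and the other bears the allyloxy group. That allyloxy chain holds the two alkene carbons, C5 and C9, with C9 as the terminal methylene. C9-C6 forms, and C9-C5 drops to a single bond. In the product the radical sits on C5.

The drawing shows a six-membered ring closure by an aryl radical onto an allyl group.

From the structures one would expect a very reactive radical, with a strong carbon-carbon single bond replacing a weak pi bond. The forecaster reasoned that the neighbouring oxygens and the pyridine ring would make the radical slightly more electrophilic. The forecaster thought that attack at the open alkene end should be easy. The forecaster argued that the short tether would have to bend for C9 to reach the radical, and that this bending would add to the barrier. It expected an early transition state, so the forming bond should stay long.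

Now the geometry. The alkene in the reactant has C9-C5 of length 1.32 Å in the path's first minimum. How far apart are the reacting carbons at the saddle point? The saddle point shows C9-C6 at 2.34 Å at the saddle point, beside C9-C5 measuring 1.35 Å in the transition structure. The forecast of 2.35 Å for C9-C6 came out 0.01 Å too long.

How high is the climb? The zero is the minimum at the start of the path, in gas-phase electronic energy. The source of both energies and geometries is OrbMol v2 (a neural network potential). For this closure the computation returns a barrier of 3.8 kcal/mol. The blind guess of 6.5 kcal/mol for the barrier turned out 2.7 kcal/mol too high. One initial conformer underlies the barrier.

The optimised product has a C9-C6 distance of 1.51 Å at the path's product end, beside a C9-C5 length of 1.48 Å at the product end. Last comes a reaction energy of -42.7 kcal/mol, from the first minimum to the last. The potential imitates ωB97M-V in def2-TZVPD.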